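Let's begin with what you can see in the two molecules, `C[Si](C)(C)[c:3]1o[cH:6][cH:1][cH:8]1` and `FC(F)[CH:2]=[O:4]`. In the five-membered ring, C3 carries the trimethylsilyl group and sits next to the ring oxygen. C6, on the other side of that oxygen, carries a hydrogen. C1 and C8 lie between them, each with its own hydrogen. In the aldehyde, C2 carries the difluoromethyl group and a hydrogen, and it is double-bonded to O4.

What do the two make? Here is the step as drawn: `C[Si](C)(C)[c:3]1o[cH:6][cH:1][cH:8]1.FC(F)[CH:2]=[O:4]>>C[Si](C)(C)[C@:3]12O[C@H:6]([CH:1]=[CH:8]1)[C@@H:2](C(F)F)[O:4]2`. As drawn, from left to right, this step is a hetero-Diels-Alder reaction of a diene with a heterodienophile. Two bonds form, C6-C2 and C3-O4. C2-O4 drops to a single bond, and so do C6-C1 and C8-C3, while C1-C8 rises to a double bond. At the saddle point the reacting atoms form a ring of six atoms, and the arrangement is exo, with difluoromethyl as the reference group.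

The saddle point and the minima on both sides were optimised at B3LYP-D3(BJ)/def2-SVP. Every other level here is a single point on those geometries. So how high is the barrier at each level, where does the product lie at each, and how large is each shift? For all that comes next, energies are given in electronic energy at B3LYP-D3(BJ)/def2-SVP in the gas phase and a barrier is counted from the separated molecules, unless something else is named.

Start with the geometry's own level, where you get a barrier that comes to 12.4 kcal/mol above the separated molecules, in electronic energy at B3LYP-D3(BJ)/def2-SVP in the gas phase. What happens with the dispersion term taken out? That single point gives a barrier that comes to 20.4 kcal/mol above the separated molecules, in electronic energy at B3LYP/def2-SVP//B3LYP-D3(BJ)/def2-SVP in the gas phase. Now put the dispersion term back and change the basis set alone. One such single point yields a barrier that comes to 11.4 kcal/mol above the separated molecules, in electronic energy at B3LYP-D3(BJ)/6-31G(d)//B3LYP-D3(BJ)/def2-SVP in the gas phase. A second yields a barrier that comes to 17.6 kcal/mol above the separated molecules, in electronic energy at B3LYP-D3(BJ)/def2-TZVP//B3LYP-D3(BJ)/def2-SVP in the gas phase. The last single point brings a barrier that comes to 13.0 kcal/mol above the separated molecules, in electronic energy at PBE0-D3(BJ)/def2-TZVP//B3LYP-D3(BJ)/def2-SVP in the gas phase.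

And the two ends of the step? Take the levels in the same order. You begin with a reaction energy of 1.3 kcal/mol between the separate, relaxed molecules of the two sides, in electronic energy at B3LYP-D3(BJ)/def2-SVP in the gas phase. Next stands a reaction energy of 8.6 kcal/mol between the separate, relaxed molecules of the two sides, in electronic energy at B3LYP/def2-SVP//B3LYP-D3(BJ)/def2-SVP in the gas phase. The two basis-set single points give a reaction energy of 0.0 kcal/mol between the separate, relaxed molecules of the two sides, in electronic energy at B3LYP-D3(BJ)/6-31G(d)//B3LYP-D3(BJ)/def2-SVP in the gas phase. The second of them has a reaction energy of 7.2 kcal/mol between the separate, relaxed molecules of the two sides, in electronic energy at B3LYP-D3(BJ)/def2-TZVP//B3LYP-D3(BJ)/def2-SVP in the gas phase. The last level closes the series with a reaction energy of -2.1 kcal/mol between the separate, relaxed molecules of the two sides, in electronic energy at PBE0-D3(BJ)/def2-TZVP//B3LYP-D3(BJ)/def2-SVP in the gas phase.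

Now set each barrier against the geometry's own level. What does the dispersion term do here? At B3LYP-D3(BJ)/def2-SVP, in electronic energy, the D3(BJ) dispersion term lowers the barrier, counted from the separated molecules, by 8.0 kcal/mol. Turn to the basis sets, in the order you met them. With B3LYP-D3(BJ)/def2-SVP as the reference, B3LYP-D3(BJ)/6-31G(d)//B3LYP-D3(BJ)/def2-SVP moves the barrier, counted from the separated molecules, by no more than 1.0 kcal/mol, in electronic energy in the gas phase: the two values count as about the same. With B3LYP-D3(BJ)/def2-SVP as the reference, B3LYP-D3(BJ)/def2-TZVP//B3LYP-D3(BJ)/def2-SVP gives a barrier, counted from the separated molecules, that is 5.2 kcal/mol higher, in electronic energy in the gas phase. And for the last single point, with B3LYP-D3(BJ)/def2-SVP as the reference, PBE0-D3(BJ)/def2-TZVP//B3LYP-D3(BJ)/def2-SVP moves the barrier, counted from the separated molecules, by no more than 0.6 kcal/mol, in electronic energy in the gas phase: the two values count as about the same.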